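The bonds to be changed in `COC(=O)C[C@:1]1(c2ccccc2)[CH2:6][C:7](=O)[O:4]1>>COC(=O)C[C:1](c1ccccc1)=[CH2:6].O=[C:7]=[O:4]` are C6-C7 and C1-O4, which break, and C6-C1 and O4-C7, which each rise to a double bond. As drawn, from left to right, this step is a loss of carbon dioxide from a beta-lactone ([2+2] cycloreversion to an alkene). The reactant `COC(=O)C[C@:1]1(c2ccccc2)[CH2:6][C:7](=O)[O:4]1` holds a four-membered ring of C1, C6, C7 and O4: C1 is bonded to C6, C6 to C7, C7 to O4, and O4 to C1. C7 is the carbonyl carbon of the lactone; besides C6 and O4, it carries an exocyclic oxygen through a double bond. O4 is the ring oxygen, singly bonded to C7 and C1. C6 is a ring methylene with two hydrogens and no substituent. C1 carries no hydrogen: its four bonds go to O4, C6, a phenyl ring and a side arm, in which one methylene carbon links C1 to a methyl ester. With four different neighbours, C1 is the one stereocentre of the molecule. The phenyl ring and the ester group stand outside the four-membered ring, and none of their bonds changes. No atom bears a formal charge in any of the three species, and the two hydrogens on C6 stay there. In the alkene `[CH2:6]=[C:1](CC(=O)OC)c1ccccc1`, the new double bond joins C1, which now bears the phenyl ring and the side arm, to C6, a terminal methylene, and the stereocentre is gone. The second product, `O=[C:7]=[O:4]`, is C7 with two doubly bonded oxygens, O4 and the former carbonyl oxygen. The geometries come from B3LYP-D3(BJ)/def2-SVP; the barriers, electronic energies in the gas phase, count from the reactant at its lowest located minimum. From B3LYP/def2-SVP to B3LYP-D3(BJ)/def2-SVP this step's barrier goes from 32.3 kcal/mol to 30.8 kcal/mol: by -1.5 kcal/mol. Its class, 166 steps computed alike, has a median of -0.8 kcal/mol for that change, with eight of ten from -1.3 kcal/mol to -0.5 kcal/mol: this step lies under the lower end of that span. The barrier at B3LYP/def2-SVP with the class's median added came within 0.5 kcal/mol of the barrier at B3LYP-D3(BJ)/def2-SVP in eight of ten or more of these steps: allow for as much on a next step of the class. For this step the sum did not come within the allowance: 31.5 kcal/mol, 0.7 kcal/mol from its barrier at B3LYP-D3(BJ)/def2-SVP. B3LYP-D3(BJ)/def2-SVP puts this step's barrier too low: on the same geometries ωB97M-V/def2-TZVP gives 39.9 kcal/mol.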